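`CO[C@H:3]1[C:8](=O)[CH:4]=[C:6]1C(C)=O>>CO/[CH:3]=[C:6](/C(C)=O)[CH:4]=[C:8]=O`

`CO[C@@H:3]1[C:8](=O)[CH:4]=[C:6]1O[Si](C)(C)C>>CO/[CH:3]=[C:6](/O[Si](C)(C)C)[CH:4]=[C:8]=O`

The two reactions shown share their class: either one, taken from left to right as drawn, is an electrocyclic ring opening of a cyclobutenone to a vinylketene.

The acetyl member and the trimethylsiloxy member share their core: on the left-hand side of each stands a four-membered carbon ring, and on the right-hand side an open chain with a ketene at its end. In the ring as drawn, C3 carries a methoxy group and a hydrogen, C8 is the ketone carbon, C4 carries a hydrogen, and C6 carries the group that differs. C3 is bonded to both C8 and C6, and C4-C6 is the ring double bond. Reading one side against the other, C8-C3 breaks, and the ring is gone. C6-C3 rises to a double bond. C4-C6 drops to a single bond. C8-C4 rises to a double bond, and with the oxygen on C8 this makes the ketene.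

The one change from member to member is the group on C6. The acetyl group is joined to C6 through its carbonyl carbon, the trimethylsiloxy group through its oxygen. On the left-hand side that group sits directly on a ring carbon whose bonds change, and C6 is bonded to C3, one end of the broken bond. On the right-hand side it sits on the same atom, C6, now a chain carbon between C3 and C4.

Reaction energies are ranked with their signs, the more negative being the lower, and not ranked at 1.0 kcal/mol or less apart; what is compared throughout is the electronic reaction energy at B3LYP-D3(BJ)/def2-SVP; reactants and products keep their gas-phase structures, and the solvent model is applied to these in a single-point calculation; a reaction energy is, for both members, the difference between the reactant and the product, each at its lowest located minimum, left-hand side subtracted from right-hand side.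

Taken in the gas phase, the reaction energy is -15.2 kcal/mol in the acetyl member's case and 3.7 kcal/mol in the trimethylsiloxy member's; the two differ by 18.9 kcal/mol, with the acetyl member the lower.

The acetyl member's reaction energy in a conductor-like polarizable continuum model of acetonitrile amounts to -15.7 kcal/mol, the trimethylsiloxy member's to 5.5 kcal/mol; the difference comes to 21.2 kcal/mol, and the lower value belongs to the acetyl member.

The difference, the trimethylsiloxy member's reaction energy less the acetyl member's, is itself a reaction energy: that of a formal exchange, the trimethylsiloxy member's reaction run forwards and the acetyl member's run backwards.

On going from the gas phase to the conductor-like model of acetonitrile the reaction energy of the acetyl member shifts by -0.5 kcal/mol, the one of the trimethylsiloxy member by +1.8 kcal/mol; the difference reads +18.9 kcal/mol in the gas phase and +21.2 kcal/mol in the conductor-like model of acetonitrile and so changes by 2.3 kcal/mol.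

From 256 reactions of this class 275 pairs were formed and counted: signs aside, the median is 1.8 kcal/mol for a reaction energy's shift and 0.5 kcal/mol for a difference's change, and 1.0 kcal/mol bounds the change in eight pairs out of ten; for the 198 pairs that can be ranked in the gas phase, the ranking in the conductor-like model of acetonitrile is the same in 184, reversed in none and too close to call in 14; this pair was itself counted.

For one more pair from the class, estimate the difference in the conductor-like model of acetonitrile by the one in the gas phase; eight times out of ten the two lie within 1.0 kcal/mol; in 184 of the 198 ranked pairs the lower member stays the same; single reaction energies are shifted at least twice as much, 1.8 kcal/mol against 0.5 kcal/mol in the median; the 1.0 kcal/mol reflects how the differences scatter, not how accurate the continuum model is.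

Carried over unchanged, this pair's difference would be off by 2.3 kcal/mol, outside the 1.0 kcal/mol allowed; the acetyl member stays the lower member, in the gas phase and in the conductor-like model of acetonitrile.

How often such an estimate holds was counted on some computed cases of the class; for further cases it may hold less often.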